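Here is the problem as it is set. We take the step `On1[cH:2][n:7][cH:5][cH:6]1>>ON1[CH:2]2[N:7]=[CH:5][CH:6]12` and ask how high its barrier is and what its reaction energy is. The convention is this: what follows is electronic energy at ωB97M-V/def2-TZVP on geometries from B3LYP-D3(BJ)/def2-SVP in the gas phase wherever nothing else is named, with each barrier counted from the minimum at the reactant end of the path.

We begin with the drawing. The reactant `On1[cH:6][cH:5][n:7][cH:2]1` is a five-membered ring with a hydroxyl group on its substituted nitrogen, and C2 and C6 are the two carbons on either side of that nitrogen. In the product `ON1[CH:6]2[CH:5]=[N:7][CH:2]21` these two carbons are joined, so the substituted nitrogen ends up in a three-membered ring fused to a four-membered one. C2-C6 forms. C5-N7 rises to a double bond.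

What can we say before any number? The forecaster reasoned that the ring would give up its cyclic stabilisation while the fused bicyclic product would be costly to build. It expected a transition state only a little above that product. For the closing bond, the forecaster reasoned that the two carbons should already be drawn close together at such a saddle point.

Now we ask how high the climb is. The calculation gives a 96.6 kcal/mol barrier in electronic energy above the minimum at the reactant end of the path at ωB97M-V/def2-TZVP//B3LYP-D3(BJ)/def2-SVP in the gas phase. On the height, the blind forecast of 68.0 kcal/mol for the barrier in electronic energy above the minimum at the reactant end of the path at ωB97M-V/def2-TZVP//B3LYP-D3(BJ)/def2-SVP in the gas phase came out 28.6 kcal/mol too low. The product end lies at a 68.2 kcal/mol reaction energy in electronic energy between the minima at the two ends of the path at ωB97M-V/def2-TZVP//B3LYP-D3(BJ)/def2-SVP in the gas phase. At this level, the transition state lies further above the product than the forecaster expected.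

Next we ask where the closing bond stands at the top. The optimised saddle point has C2-C6 at 1.86 Å at the transition state, and beyond it we find C2-C6 at 1.48 Å at the product end of the path. The blind forecast of 2.05 Å for C2-C6 at the transition state came out 0.19 Å too long.

How far has the bonding itself come? A word on definitions: the charges are IAO charges and the bond orders are of Wiberg's kind, in the IAO basis, at B3LYP-D3(BJ)/def2-SVP. We find C2-C6 with a bond order of 0.37 at the transition state, and C2-C6 has made 30% of its change in bond order. As for the position, the transition state is early, and the path has a single stage.

What happens to the two carbons electronically? C6 goes from -0.14 e on C6 at the reactant end of the path to -0.29 e on C6 at the transition state. For its partner we see 0.02 e on C2 at the reactant end of the path and then 0.30 e on C2 at the transition state.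

In short: a barrier of 96.6 kcal/mol in electronic energy above the minimum at the reactant end of the path at ωB97M-V/def2-TZVP//B3LYP-D3(BJ)/def2-SVP in the gas phase; a reaction energy of 68.2 kcal/mol in electronic energy between the minima at the two ends of the path at ωB97M-V/def2-TZVP//B3LYP-D3(BJ)/def2-SVP in the gas phase.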